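`Fc1cccc([N:9]=[N+:7]=[N-:4])c1.C[C:2]([N+](=O)[O-])=[CH2:8]>>C[C@:2]1([N+](=O)[O-])[N:4]=[N:7][N:9](c2cccc(F)c2)[CH2:8]1`

`C[N:9]=[N+:7]=[N-:4].C[C:2]([N+](=O)[O-])=[CH2:8]>>C[N:9]1[N:7]=[N:4][C@:2](C)([N+](=O)[O-])[CH2:8]1`

As drawn, from left to right, either reaction is a 1,3-dipolar cycloaddition of an azide to an alkene.

One group differs between the two drawings: the substituent on N9, a 3-fluorophenyl ring in the 3-fluorophenyl member and a methyl group in the methyl member. N9 is itself a reacting atom and picks up a new bond, so the varied group sits directly on an atom that gains a bond. In the 3-fluorophenyl member, the ring carbon attached to N9 carries no fluorine; the fluorine sits meta to it on the ring.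

Everything else is the same in both. Each azide is a chain of three nitrogens, N9, N7 and N4, drawn with a positive charge on N7 and a negative charge on the terminal N4. The partner is an alkene: C8 is its methylene end, and C2 carries a methyl group and a nitro group.

Two bonds form, N9-C8 and N4-C2. Nothing breaks outright in the drawing. C8-C2 drops to a single bond, and N9-N7 drops to a single bond too.

Each product is a neutral five-membered ring of three nitrogens and two carbons, running N9, N7, N4, C2, C8, with N4-N7 drawn as a double bond. C2 is now a stereocentre, drawn as one configuration, and holds the methyl and nitro groups. The varied group stays on ring atom N9, right next to the ring methylene C8.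

Gaps of 1.0 kcal/mol or less are left uncalled; a barrier means, for both members, the height above the separated molecules; every barrier below is an electronic energy in the gas phase; both levels use one set of geometries, optimised at B3LYP-D3(BJ)/def2-SVP.

At B3LYP-D3(BJ)/def2-SVP, the 3-fluorophenyl member has a barrier of 11.9 kcal/mol and the methyl member one of 10.1 kcal/mol; the methyl member's is the lower by 1.8 kcal/mol.

For the 3-fluorophenyl member the barrier at B3LYP-D3(BJ)/def2-TZVP is 15.6 kcal/mol, for the methyl member it is 14.0 kcal/mol; the methyl member's is the lower by 1.6 kcal/mol.

The barriers move by +3.7 kcal/mol for the 3-fluorophenyl member and by +3.9 kcal/mol for the methyl member between B3LYP-D3(BJ)/def2-SVP and B3LYP-D3(BJ)/def2-TZVP; the gap between the two, counted as the methyl member's barrier less the 3-fluorophenyl member's, changes from -1.8 kcal/mol to -1.6 kcal/mol, by 0.2 kcal/mol.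

Taking the counted pairs of the class together, 490 pairs of 505 reactions, the sizes of the moves have these medians: 4.1 kcal/mol for a barrier, 0.5 kcal/mol for a gap; for eight of ten gaps the move is 1.0 kcal/mol or less; counted over the 278 pairs whose gap is called at B3LYP-D3(BJ)/def2-SVP: the same order at B3LYP-D3(BJ)/def2-TZVP in 234, the other order in none, too close to call in 44; this pair is among those counted.

If a further pair of this class is in question, take the gap at B3LYP-D3(BJ)/def2-SVP as the estimate of the gap at B3LYP-D3(BJ)/def2-TZVP, usually to within 1.0 kcal/mol; the barriers themselves move at least twice as far: 4.1 kcal/mol in the median against 0.5 kcal/mol; what is counted is what the change of level does to a pair's gap, not the error of either level.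

With 0.2 kcal/mol, the move of this pair's gap lies within the allowance of 1.0 kcal/mol; the pair's order holds: the methyl member has the lower barrier at B3LYP-D3(BJ)/def2-SVP and at B3LYP-D3(BJ)/def2-TZVP.

How often such an estimate holds was counted on some computed cases of the class; for further cases it may hold less often.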